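`CC(C)(Br)[C:7]#[CH:3].C[S:2][OH:8]`

Two bonds have to be made and one broken, C7-H8 and C3-S2 on the making side and O8-H8 on the breaking side, in `CC(C)(Br)[C:7]#[CH:3].C[S:2][OH:8]>>CC(C)(Br)/[CH:7]=[CH:3]/[S@@:2](C)=[O:8]`. As drawn, from left to right, this step is a syn addition of a sulfenic acid to an alkyne over five centres, giving the vinyl sulfoxide.

Read the partners one at a time. The alkyne `[CH:3]#[C:7]C(C)(C)Br` ends in C3, which carries one hydrogen. C7 is the inner alkyne carbon, joined to the carbon that holds the bromine and two methyl groups, and that carbon comes through the drawing unchanged. The sulfenic acid `C[S:2][OH:8]` has S2 bearing a methyl group and O8, with H8 sitting on O8. So H8 has to leave O8 for C7, and S2 has to take up C3, the terminal carbon. That puts five atoms in play: H8, O8, S2, C3 and C7.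

In the vinyl sulfoxide `C[S@@:2](=[O:8])/[CH:3]=[CH:7]/C(C)(C)Br`, S2 holds the methyl group, O8 and C3, which makes three neighbours where the acid gave it two. C7 now carries the former H8, C3 keeps its own hydrogen, and C7-C3 and S2-O8 are now drawn as double bonds. For anyone planning to make this compound, the open matters are the height of the climb and how the three bonds share the work.

What follows is electronic energy at B3LYP-D3(BJ)/def2-SVP in the gas phase, with each barrier counted from the complex of the two partners, wherever nothing else is named. By bond order is meant the Wiberg bond order in the IAO basis.

Look at H8, between C7 and O8, and at the gap between C3 and S2: once 1% of the stretch of the path in which the bonds change lies behind, the electronic energy at B3LYP-D3(BJ)/def2-SVP in the gas phase has come to 8.6 kcal/mol above the complex of the two partners; C7-H8 measures 1.99 Å (bond order 0.06), C3-S2 measures 2.83 Å (0.08), O8-H8 measures 0.99 Å (0.80).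

Where does the transition state lie? 52% of the stretch of the path in which the bonds change lies before the transition state.

How high does it stand? The calculation gives a barrier that comes to 16.0 kcal/mol above the complex of the two partners, in electronic energy at B3LYP-D3(BJ)/def2-SVP in the gas phase. Beside it stands a barrier that comes to 18.3 kcal/mol above the complex of the two partners, in electronic energy at ωB97M-V/def2-TZVP//B3LYP-D3(BJ)/def2-SVP in the gas phase.

How far have the three bonds moved at that saddle point? The three forming and breaking bonds have made 36% of their change in bond order at the transition state, on average: by that measure (under 40% early, over 60% late) it is early; where it lies on the way, in per cent of the stretch, is another measure.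

Which of the two new bonds has come further there? At the transition state, C3-S2 is further along than C7-H8.

Do O8-H8 and C7-H8 change together or one after the other? Along the path O8-H8 and C7-H8 change together. C7-H8 is half changed at 57% of the stretch of the path in which the bonds change, and O8-H8 is half changed at 57% of that stretch. The path runs in one stage.

Back to H8 and to S2 on its way onto C3: once 74% of the stretch of the path in which the bonds change lies behind, the electronic energy at B3LYP-D3(BJ)/def2-SVP in the gas phase has come to 0.6 kcal/mol below the complex of the two partners; C7-H8 measures 1.12 Å (bond order 0.79), C3-S2 measures 2.07 Å (0.73), O8-H8 measures 1.70 Å (0.11).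

From the point at 74% of that stretch the energy has 17.3 kcal/mol yet to fall to the minimum at the product end of the path. For the step the calculation finds a reaction energy of -17.9 kcal/mol between the minima at the two ends of the path, in electronic energy at B3LYP-D3(BJ)/def2-SVP in the gas phase. Oxidised sulfur needs a larger basis than def2-SVP. This step's reaction energy is better taken from ωB97M-V/def2-TZVP, which on the same geometries gives -26.8 kcal/mol.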